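The bonds to be made and broken can be read from the reaction as drawn: `Cl[C:7]#[N+:9][O-:3].O=C1C=C(Cl)C(=O)[CH:8]=[CH:2]1>>O=C1C=C(Cl)C(=O)[C@@H:8]2[C:7](Cl)=[N:9][O:3][C@H:2]12`. As drawn, from left to right, this step is a 1,3-dipolar cycloaddition of a nitrile oxide to an alkene. Two bonds are made, C7-C8 and O3-C2, and in the drawing no pair of bonded atoms comes apart. The nitrile oxide `[O-:3][N+:9]#[C:7]Cl` offers three reacting atoms in a row: C7 bears a chlorine atom and is triply bonded to N9, N9 carries the formal positive charge, and O3, at the other end of the chain, carries the formal negative charge. The partner `O=C1[CH:2]=[CH:8]C(=O)C(Cl)=C1` is a benzoquinone, a six-membered carbon ring with two carbonyl groups opposite one another and two ring double bonds. One of these double bonds bears a chlorine atom on one of its carbons. The other, C8-C2, bears a hydrogen on each carbon and is the one that reacts. C8 and C2 are each joined to a carbonyl carbon. The carbonyl carbon on C8 is bonded to the chlorine-bearing ring carbon, and the carbonyl carbon on C2 to the ring carbon that bears hydrogen. C7 bonds to C8 and O3 bonds to C2, as C8-C2 drops to a single bond and C7-N9, triple as drawn, stands as a double bond in the product. That product, `O=C1C(Cl)=CC(=O)[C@H:2]2[O:3][N:9]=[C:7](Cl)[C@@H:8]12`, has a new ring of C2, O3, N9, C7 and C8, fused to the six-membered ring along C8-C2. C7 keeps its chlorine, the formal charges on N9 and O3 are gone, and C8 and C2 each keep a hydrogen and are drawn as stereocentres. On geometries from B3LYP-D3(BJ)/def2-SVP throughout: electronic energies in the gas phase, with barriers from the complex of the two partners. The two molecules first bind to a complex that lies 8.4 kcal/mol below them at B3LYP-D3(BJ)/def2-SVP; from the separated molecules the saddle point stands at 1.1 kcal/mol: the barriers here count from the complex, where the climb starts. Keep basis-set superposition in mind: with a double-zeta basis, partners that sit close use each other's basis functions, so the complex and the saddle point both come out a few kcal/mol too low relative to the separated molecules. This step's barrier is 9.5 kcal/mol at B3LYP-D3(BJ)/def2-SVP and 10.1 kcal/mol at B3LYP-D3(BJ)/def2-TZVP: it moves by +0.6 kcal/mol. Over 1,474 steps of the class, computed alike, that change has a median of +0.7 kcal/mol; its middle eight tenths run from +0.1 kcal/mol to +1.2 kcal/mol: this step lies inside that span. The barrier at B3LYP-D3(BJ)/def2-SVP with the class's median added came within 0.6 kcal/mol of the barrier at B3LYP-D3(BJ)/def2-TZVP in eight of ten or more of these steps: allow for as much on a next step of the class. On this step itself 9.5 kcal/mol with the median added gives 10.2 kcal/mol, 0.1 kcal/mol from the 10.1 kcal/mol at B3LYP-D3(BJ)/def2-TZVP: within that allowance; taken as it is, the barrier at B3LYP-D3(BJ)/def2-SVP misses that at B3LYP-D3(BJ)/def2-TZVP by 0.6 kcal/mol; this step is itself among the 1,474 steps counted.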